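`CO[C:7]1=[CH:5][C:3](=O)[C@@H:2]1[Si](C)(C)C>>CO/[C:7]([CH:5]=[C:3]=O)=[CH:2]/[Si](C)(C)C`

`CO[C:7]1=[CH:5][C:3](=O)[C@@H:2]1OC(C)(C)C>>CO/[C:7]([CH:5]=[C:3]=O)=[CH:2]/OC(C)(C)C`

As drawn, from left to right, either reaction is an electrocyclic ring opening of a cyclobutenone to a vinylketene.

The skeleton stays the same in both reactions. Each starting material is a four-membered carbon ring holding a ketone, a ring double bond and a methoxy group. Going round the ring by its labels, C3 is the carbonyl carbon and C5 is the alkene carbon carrying one hydrogen. C7 is the alkene carbon carrying the methoxy group, and C2 is the saturated carbon that closes the ring between C7 and C3. One bond breaks, C3-C2, and that opens the ring. No bond forms between atoms that were apart. The ring bonds that remain get reorganised: C3-C5 rises to a double bond, C7-C2 rises to a double bond, and C5-C7 drops to a single bond. The one change between the two reactions is the group on C2. The trimethylsilyl member has a trimethylsilyl group there, attached through silicon, and the tert-butoxy member has a tert-butoxy group, attached through oxygen. Each group sits directly on an atom that loses a bond, as C2 is one end of the bond that breaks. Each product is an open-chain vinylketene, with C3 as the ketene carbon and the changed group on the alkene end at C2.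

The geometries come from B3LYP-D3(BJ)/def2-SVP for both levels; electronic energy and the gas phase hold for every barrier here; a gap is called only where it is larger than 1.0 kcal/mol; either member's barrier starts from the reactant at its lowest located minimum.

At B3LYP/def2-SVP, the trimethylsilyl member has a barrier of 22.4 kcal/mol and the tert-butoxy member one of 31.4 kcal/mol: the trimethylsilyl member has the lower one, by 9.0 kcal/mol.

At B3LYP-D3(BJ)/def2-SVP the calculation gives 21.1 kcal/mol for the trimethylsilyl member and 31.4 kcal/mol for the tert-butoxy member, a gap of 10.3 kcal/mol with the trimethylsilyl member as the lower.

The trimethylsilyl member's barrier moves by -1.3 kcal/mol from B3LYP/def2-SVP to B3LYP-D3(BJ)/def2-SVP, the tert-butoxy member's by 0.0 kcal/mol; with its sign, as the tert-butoxy member's barrier less the trimethylsilyl member's, the gap reads +9.0 kcal/mol and then +10.3 kcal/mol: a move of 1.3 kcal/mol.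

Across 350 counted pairs of 307 reactions in this class, 0.6 kcal/mol is the median size of a barrier's move and 0.3 kcal/mol that of a gap's; eight of ten gaps move by 0.7 kcal/mol or less; of the 221 pairs whose gap is called at B3LYP/def2-SVP, the order is kept at B3LYP-D3(BJ)/def2-SVP by 211, turned round by none and too close to call for 10; this pair is among those counted.

When a further pair of the class is taken up, the estimate of the gap at B3LYP-D3(BJ)/def2-SVP is the gap at B3LYP/def2-SVP, to within 0.7 kcal/mol in eight cases of ten; the barriers themselves move at least twice as far: 0.6 kcal/mol in the median against 0.3 kcal/mol; the 0.7 kcal/mol comes from the spread of the gaps' moves and holds nothing of the error of either level.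

This pair's own move of the gap, 1.3 kcal/mol, lies beyond the 0.7 kcal/mol of eight in ten; the order of the two holds, with the trimethylsilyl member the lower at B3LYP/def2-SVP as at B3LYP-D3(BJ)/def2-SVP.

How often such an estimate holds was counted on some computed cases of the class; for further cases it may hold less often.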